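Which bonds change in the step drawn here, and what does its computed barrier say for a further step of its class? The reacting atoms of `CC(=O)Oc1ccccc1-[n:2]1[n:6][n:9][c:8](C)[n:7]1>>CC(=O)Oc1ccccc1[N-:2][N+:7]#[C:8]C.[N:6]#[N:9]` carry two groups: N2 bears a benzene ring whose carbon next to the point of attachment holds an acetoxy group, and C8 bears a methyl group. As drawn, from left to right, this step is a loss of dinitrogen from a 2-substituted tetrazole to a nitrile imine. The tetrazole ring of the reactant has five members, four nitrogens and one carbon, in the sequence N2, N6, N9, C8, N7. The drawn reactant carries no formal charge. Two bonds break: C8-N9 and N2-N6. These two cuts take out the adjacent pair N6 and N9 as `[N:6]#[N:9]`, in which N6-N9 is a triple bond. The other product is the nitrile imine `C[C:8]#[N+:7][N-:2]c1ccccc1OC(C)=O`, an open chain of N2, N7 and C8 on the benzene ring. In it, N2 has a formal negative charge and two neighbours, the ring carbon and N7. N7 has a formal positive charge, and C8-N7 is a triple bond. C8 has two neighbours, N7 and the carbon of the methyl group. The zero of every barrier is the reactant at its lowest located minimum; a solvent model enters by single points alone, on the geometries optimised in the gas phase; one level serves throughout, B3LYP-D3(BJ)/def2-SVP, and the energies are electronic. This step has a barrier of 38.0 kcal/mol in the gas phase and one of 37.7 kcal/mol in a conductor-like polarizable continuum model of toluene: the change of medium shifts the barrier by -0.3 kcal/mol. With 274 steps of this class counted, the median shift of the barrier is +1.7 kcal/mol; eight of ten lie between +0.6 kcal/mol and +2.0 kcal/mol; this step belongs to those counted and lies below that span. When a further step of the class is taken up, the barrier in the conductor-like model of toluene is estimated as the one in the gas phase plus 1.7 kcal/mol, in most cases within 1.1 kcal/mol (so far does the span reach from its median); the margin is as wide as the shift scatters in the class and says nothing of a model's accuracy; the margin of this class is larger than half of its median shift (1.1 kcal/mol against 1.7 kcal/mol): in eight of ten counted steps the barrier shifts the same way, by +0.6 kcal/mol at one end and +2.0 kcal/mol at the other. This step's barrier by the rule is 38.0 kcal/mol plus 1.7 kcal/mol, which is 39.7 kcal/mol; the calculation in the conductor-like model of toluene gives 37.7 kcal/mol, so that 2.0 kcal/mol lies between the two, outside the margin; without the 1.7 kcal/mol of the rule the gap is 0.3 kcal/mol, the smaller of the two: here the 1.7 kcal/mol takes the estimate further off.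

How often such an estimate holds was counted on some computed cases of the class; for further cases it may hold less often.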